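`COC[NH2+:4][BH3-:8].FC[CH:2]=[O:7]`

Let us look at what is drawn. Nitrogen N4 carries a methoxymethyl group and bears hydrogen H4, and its neighbour, boron B8, bears hydrogen H8. Carbonyl carbon C2, double-bonded to O7, carries a fluoromethyl group. We write the step out in full: `COC[NH2+:4][BH3-:8].FC[CH:2]=[O:7]>>COC[NH:4][BH2:8].FC[CH2:2][OH:7]`.

The step drawn here, read from left to right, is a transfer of two hydrogens from an amine borane to a carbonyl group.

On the drawing, H8-C2 forms and B8-H8 breaks, H4-O7 forms and H4-N4 breaks, and C2-O7 drops to a single bond.

From the structures one would expect the fluoromethyl group to make C2 a better hydride acceptor. The forecaster reasoned that the methoxymethyl group should make the H4-N4 bond more acidic and that it should also leave H8 a weaker hydride. The forecaster judged that these effects would roughly offset. It reasoned that a cyclic transition state with both hydrogens moving synchronously should keep the barrier down. The forecaster expected the aldehyde to release energy on becoming the alcohol. It reasoned that the loss of two hydrogens from the amine borane should release energy as well, since a pi-bonded arrangement would replace the dative bond. It concluded that the step should be clearly exothermic.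

How high is the saddle point, then? Before we quote anything, our convention: energies are given in electronic energy at ωB97M-V/def2-TZVP//B3LYP-D3(BJ)/def2-SVP in the gas phase and a barrier is counted from the separated molecules, unless something else is named. The calculation finds a 4.5 kcal/mol barrier at ωB97M-V/def2-TZVP//B3LYP-D3(BJ)/def2-SVP in the gas phase, in electronic energy, above the separated molecules.

The blind forecast of 17.0 kcal/mol for the barrier in electronic energy above the separated molecules at ωB97M-V/def2-TZVP//B3LYP-D3(BJ)/def2-SVP in the gas phase lies 12.5 kcal/mol over the calculated value.

Now we walk through the kinds of energy. With zero-point energy on the board, we write a 4.8 kcal/mol barrier at ωB97M-V/def2-TZVP//B3LYP-D3(BJ)/def2-SVP in the gas phase, in electronic energy with zero-point energy, above the separated molecules. Enthalpy comes next, with a 3.8 kcal/mol barrier at ωB97M-V/def2-TZVP//B3LYP-D3(BJ)/def2-SVP in the gas phase, in enthalpy, above the separated molecules. Then free energy enters, and we have a 17.1 kcal/mol barrier at ωB97M-V/def2-TZVP//B3LYP-D3(BJ)/def2-SVP in the gas phase, in free energy (harmonic, 1 atm), above the separated molecules.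

The treatment of low modes after Grimme places each vibration's entropy between that of a harmonic oscillator and that of a free rotor, the softer vibrations standing closer to the rotor, while zero-point energy and enthalpy stay harmonic. With that treatment we reach a 17.8 kcal/mol barrier at ωB97M-V/def2-TZVP//B3LYP-D3(BJ)/def2-SVP in the gas phase, in free energy (low modes after Grimme, 1 atm), above the separated molecules. The change of standard state takes us to a 15.2 kcal/mol barrier at ωB97M-V/def2-TZVP//B3LYP-D3(BJ)/def2-SVP in the gas phase, in free energy (harmonic, 1 M), above the separated molecules and, with the low modes treated, to a 15.9 kcal/mol barrier at ωB97M-V/def2-TZVP//B3LYP-D3(BJ)/def2-SVP in the gas phase, in free energy (low modes after Grimme, 1 M), above the separated molecules.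

From where do we count? Taking the complex of the two partners as our start, we get an 11.3 kcal/mol barrier at ωB97M-V/def2-TZVP//B3LYP-D3(BJ)/def2-SVP in the gas phase, in electronic energy, above the complex of the two partners. The same start in free energy with the low modes treated carries a 12.0 kcal/mol barrier at ωB97M-V/def2-TZVP//B3LYP-D3(BJ)/def2-SVP in the gas phase, in free energy (low modes after Grimme, 1 atm), above the complex of the two partners.

Where the step leads is our last question: the blind forecast of -25.0 kcal/mol for the reaction energy in electronic energy between the separate, relaxed molecules of the two sides at ωB97M-V/def2-TZVP//B3LYP-D3(BJ)/def2-SVP in the gas phase lies 2.2 kcal/mol over the calculated value. The calculation has a -22.0 kcal/mol reaction energy at ωB97M-V/def2-TZVP//B3LYP-D3(BJ)/def2-SVP in the gas phase, in electronic energy, between the minima at the two ends of the path. We also note a -27.2 kcal/mol reaction energy at ωB97M-V/def2-TZVP//B3LYP-D3(BJ)/def2-SVP in the gas phase, in electronic energy, between the separate, relaxed molecules of the two sides. We add a -20.4 kcal/mol reaction energy at B3LYP-D3(BJ)/def2-SVP in the gas phase, in electronic energy, between the minima at the two ends of the path.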